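Notes to self, start with what sits on the reacting atoms of `O=[N+]([O-])c1cccc([C@:8]2(C(F)(F)F)[CH2:2][C:5](=O)[O:4]2)c1`. C8 is a quaternary ring carbon: it carries a trifluoromethyl group and a phenyl ring with a nitro group in the meta position, and its other two bonds go to C2 and O4. C2, right next to it, is a plain methylene group bonded to C8 and C5. C5 is the carbonyl carbon, with a double bond to the oxygen outside the ring and a single bond to the ring oxygen O4. O4 closes the loop back to C8. The molecule is a lactone, and its ring counts four atoms: three carbons and one oxygen.

Now the whole step as drawn: `O=[N+]([O-])c1cccc([C@:8]2(C(F)(F)F)[CH2:2][C:5](=O)[O:4]2)c1>>O=[C:5]=[O:4].O=[N+]([O-])c1cccc([C:8](C(F)(F)F)=[CH2:2])c1`. Reading across the arrow, C5 and O4 leave with the carbonyl oxygen as carbon dioxide, `O=[C:5]=[O:4]`, and C8 and C2 remain in the alkene `[CH2:2]=[C:8](c1cccc([N+](=O)[O-])c1)C(F)(F)F`. C2-C5 breaks and C8-O4 breaks, and these are opposite edges of the ring. The other two edges are the ones that change the other way: C2-C8 rises to a double bond, and O4-C5 rises to a double bond. C2 keeps its two hydrogens, and no bond to hydrogen changes anywhere. The nitro group and the trifluoromethyl group appear unchanged on the product side. C8 is a stereocentre in the lactone and is no stereocentre in the alkene.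

What does it cost to take this ring apart?

No structure was relaxed in a solvent: each number there rests on single points at the gas-phase geometries and is set against the gas phase; energies are electronic, at B3LYP-D3(BJ)/def2-SVP, the barrier counted from the minimum at the reactant end of the path; 0.5 kcal/mol or less counts as about the same. The calculation gives a barrier of 39.3 kcal/mol in the gas phase. In acetonitrile the conductor-like model lowers the barrier by 2.7 kcal/mol and SMD lowers it by 2.6 kcal/mol. In toluene the conductor-like model lowers the barrier by 1.4 kcal/mol and SMD lowers it by 1.3 kcal/mol. Of the two solvents in the conductor-like model, acetonitrile gives the lower barrier, by 1.3 kcal/mol. By charge is meant the IAO charge. The labelled atoms are C8, the ring carbon bearing the trifluoromethyl and nitrophenyl groups, C2, the methylene carbon, C5, the carbonyl carbon, and O4, the ring oxygen; at them C2-C5 and C8-O4 break, while C2-C8 and O4-C5 each rise to a double bond. Signs aside, the labelled atoms bear 0.20 e more charge at the transition state than at the reactant end of the path. In every 100 steps computed alike whose labelled atoms bear over 0.10 e more charge, signs aside, at the transition state, acetonitrile in the conductor-like model lowers the barrier in 62, raises it in 17 and leaves it about the same in 21: this step belongs to the 62 with the lower barrier; in SMD acetonitrile lowers this step's barrier. This step's gas-phase barrier is better taken from ωB97M-V/def2-TZVP, which on the same geometries gives 47.0 kcal/mol.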